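The azide `N#CC[N:8]=[N+:1]=[N-:5]` carries a cyanomethyl group on N8, and from N8 its chain runs through N1, with the formal positive charge, to the terminal N5, with the formal negative charge. The alkyne `[CH:7]#[C:6]Cc1ccc(Cl)cc1` has a methylene link to a para-chlorophenyl ring on C6, while C7 is the terminal carbon and bears a hydrogen.

The step as drawn is `N#CC[N:8]=[N+:1]=[N-:5].Clc1ccc(C[C:6]#[CH:7])cc1>>N#CC[n:8]1[n:1][n:5][c:6](Cc2ccc(Cl)cc2)[cH:7]1`. The step drawn here, read from left to right, is a 1,3-dipolar cycloaddition of an azide to an alkyne.

What has to happen can be read from the two sides. Two bonds form, N8-C7 and N5-C6, and a five-membered ring closes. In that ring N8, N1 and N5 stand in a row, the cyanomethyl group stays on N8, the benzylic group stays on C6, and C7 keeps its hydrogen.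

How high is the saddle point between these two sides, and how far does that figure differ from level to level? The saddle point and the minima on both sides were optimised at B3LYP-D3(BJ)/def2-SVP, and every other level here is a single point on those structures. The setting, unless another is named: electronic energy, B3LYP-D3(BJ)/def2-SVP, the gas phase, with a barrier measured from the separated molecules. The geometry's own level gives a 13.4 kcal/mol barrier above the separated molecules, in electronic energy at B3LYP-D3(BJ)/def2-SVP in the gas phase.

What do the single points say? The first of them, which keeps the same functional with another basis set, yields a 12.4 kcal/mol barrier above the separated molecules, in electronic energy at B3LYP-D3(BJ)/6-31G(d)//B3LYP-D3(BJ)/def2-SVP in the gas phase. Three single points follow with a second functional and three basis sets. The first of these yields a 17.7 kcal/mol barrier above the separated molecules, in electronic energy at ωB97X-D/def2-SVP//B3LYP-D3(BJ)/def2-SVP in the gas phase. The second comes to a 21.5 kcal/mol barrier above the separated molecules, in electronic energy at ωB97X-D/def2-TZVP//B3LYP-D3(BJ)/def2-SVP in the gas phase. The third brings a 19.0 kcal/mol barrier above the separated molecules, in electronic energy at ωB97X-D/6-311+G(d,p)//B3LYP-D3(BJ)/def2-SVP in the gas phase. A third functional remains. In the calculation it puts the step at a 22.5 kcal/mol barrier above the separated molecules, in electronic energy at M06-2X/def2-TZVP//B3LYP-D3(BJ)/def2-SVP in the gas phase.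

And the energy between the two sides, with the ring closed? The geometry's own level returns a reaction energy of -75.1 kcal/mol between the separate, relaxed molecules of the two sides, in electronic energy at B3LYP-D3(BJ)/def2-SVP in the gas phase. The first single point returns a reaction energy of -76.2 kcal/mol between the separate, relaxed molecules of the two sides, in electronic energy at B3LYP-D3(BJ)/6-31G(d)//B3LYP-D3(BJ)/def2-SVP in the gas phase. The series with the second functional opens with a reaction energy of -81.8 kcal/mol between the separate, relaxed molecules of the two sides, in electronic energy at ωB97X-D/def2-SVP//B3LYP-D3(BJ)/def2-SVP in the gas phase. Next stands a reaction energy of -73.6 kcal/mol between the separate, relaxed molecules of the two sides, in electronic energy at ωB97X-D/def2-TZVP//B3LYP-D3(BJ)/def2-SVP in the gas phase. That series closes with a reaction energy of -75.9 kcal/mol between the separate, relaxed molecules of the two sides, in electronic energy at ωB97X-D/6-311+G(d,p)//B3LYP-D3(BJ)/def2-SVP in the gas phase. The third functional has a reaction energy of -70.6 kcal/mol between the separate, relaxed molecules of the two sides, in electronic energy at M06-2X/def2-TZVP//B3LYP-D3(BJ)/def2-SVP in the gas phase.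

How far, then, does each barrier stand from the value at the geometry's own level? The order of levels stays as it was.

For the first single point, from B3LYP-D3(BJ)/def2-SVP to B3LYP-D3(BJ)/6-31G(d)//B3LYP-D3(BJ)/def2-SVP the barrier, counted from the separated molecules, moves by 1.0 kcal/mol: the two values count as about the same; both barriers are in electronic energy in the gas phase.

Opening the series with the second functional, from B3LYP-D3(BJ)/def2-SVP to ωB97X-D/def2-SVP//B3LYP-D3(BJ)/def2-SVP the barrier, counted from the separated molecules, rises by 4.3 kcal/mol; both barriers are in electronic energy in the gas phase. Next in that series, from B3LYP-D3(BJ)/def2-SVP to ωB97X-D/def2-TZVP//B3LYP-D3(BJ)/def2-SVP the barrier, counted from the separated molecules, rises by 8.1 kcal/mol; both barriers are in electronic energy in the gas phase. Third in the series, from B3LYP-D3(BJ)/def2-SVP to ωB97X-D/6-311+G(d,p)//B3LYP-D3(BJ)/def2-SVP the barrier, counted from the separated molecules, rises by 5.6 kcal/mol; both barriers are in electronic energy in the gas phase.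

For the remaining level, from B3LYP-D3(BJ)/def2-SVP to M06-2X/def2-TZVP//B3LYP-D3(BJ)/def2-SVP the barrier, counted from the separated molecules, rises by 9.1 kcal/mol; both barriers are in electronic energy in the gas phase.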